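`N#CC[C:4]#[N+:9][S-:7].C/[N:2]=[CH:3]/CCC#N`

Which bonds have to be made and which broken among C4, N9, S7, N2 and C3 in `N#CC[C:4]#[N+:9][S-:7].C/[N:2]=[CH:3]/CCC#N>>C[N:2]1[S:7][N:9]=[C:4](CC#N)[C@@H:3]1CCC#N`?

The step drawn here, read from left to right, is a 1,3-dipolar cycloaddition of a nitrile sulfide to an imine. This way round is one of two ways in which these two partners could add; calculation alone does not settle which way such partners take in an experiment.

What are the two molecules on the left? The nitrile sulfide `N#CC[C:4]#[N+:9][S-:7]` is a chain of C4, N9 and S7, with a triple bond C4-N9, a formal positive charge on N9 and a formal negative charge on S7; a cyanomethyl group sits on C4. The imine `C/[N:2]=[CH:3]/CCC#N` has a double bond C3-N2, with a methyl group on N2, and a hydrogen and a cyanoethyl chain on C3.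

What is the molecule on the right? The product `CN1SN=C(CC#N)[C@@H]1CCC#N` is a five-membered ring of one sulfur, two nitrogens and two carbons, and it carries no formal charge.

Which bonds are new, and which are gone? C4-C3 forms between the two carbons, and S7-N2 closes the ring. No pair of atoms loses its connection. C4-N9 is a double bond on the right where it was triple on the left, and C3-N2 drops to a single bond.

What do the reacting atoms look like on the right? C3 is a stereocentre, drawn as one configuration, with four different neighbours: N2, C4, its hydrogen and the chain. N2 has three single bonds, to S7, to C3 and to the methyl carbon.

Reaction energies are differences between the separate, relaxed molecules of the two sides; all energies are electronic energies in the gas phase; one set of geometries, optimised at B3LYP-D3(BJ)/def2-SVP, serves both levels.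

At M06-2X/def2-TZVP this step's reaction energy is -38.9 kcal/mol; at ωB97M-V/def2-TZVP it is -44.4 kcal/mol; the shift is -5.5 kcal/mol.

Among the 69 steps counted for this class, shifts run from -5.3 kcal/mol to -3.7 kcal/mol in eight cases of ten, with a median of -4.5 kcal/mol; not among those counted, this step lies under that span.

As to a further step of the class, the reaction energy at ωB97M-V/def2-TZVP is estimated as the one at M06-2X/def2-TZVP less 4.5 kcal/mol, with a margin of 0.8 kcal/mol (how far that span reaches from its median); such a margin covers the move from one level to the other and says nothing of the error left at the second.

Worked on this step, -38.9 kcal/mol less 4.5 kcal/mol makes -43.4 kcal/mol; the value computed at ωB97M-V/def2-TZVP is -44.4 kcal/mol; the difference, 1.0 kcal/mol, is outside the margin.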